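`C=[C:5]1O[CH:1]=[CH:4][N:7]1N`

Notes to self. The ring to look at is the one the reacting atoms form at the saddle point: four atoms, C1, C4, N7 and C5, in `C=[C:5]1O[CH:1]=[CH:4][N:7]1N>>C=[C:5]1O[CH:1]1/[CH:4]=[N:7]/N`. The bonds that change in this step: a carbon-carbon bond forms, a carbon-nitrogen bond breaks, a carbon-nitrogen single bond becomes a double bond and a carbon-carbon double bond becomes a single bond; the members of its class, steps that start from one molecule, drawn from two public data sets and recomputed here, share this pattern. Of a structure only the changing bonds, and which of them have an atom in common, decide on membership; 10 non-hydrogen atoms is the largest member's size.

The reactant is a five-membered ring of three carbons, one oxygen and one nitrogen, and the order round it is C5, the ring oxygen, C1, C4, N7. C5 carries an exocyclic methylene on a double bond, and its two ring neighbours are the oxygen and N7. C1 and C4 are the two ring carbons joined by the ring's double bond. Each of them bears one hydrogen, and C1 is also bonded to the ring oxygen. N7 is the ring nitrogen and carries an amino group, which gives it three neighbours: C4, C5 and the amino nitrogen.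

C5-C1 forms between the two carbons that flank the ring oxygen. N7-C5 breaks, and this opens the five-membered ring. N7-C4 rises to a double bond, and C1-C4 drops to a single bond.

New in the product is a three-membered ring of C5, C1 and the oxygen. C1 now bears a chain in which C4, with its hydrogen, is double-bonded to N7, and N7 ends in the amino group.

Measured from the minimum at the reactant end of the path, the two barriers share one level, B3LYP-D3(BJ)/def2-SVP, which also gave geometries and harmonic frequencies; the gas counts as ideal, 1 atm, 298.15 K; in this class one molecule passes through the saddle point. Zero-point energy, thermal enthalpy and entropy all change on the way up; the first two changes, and minus the temperature times the third, make the electronic barrier a free energy of activation. In electronic energy the barrier is 77.5 kcal/mol, in free energy 74.8 kcal/mol: this step's correction comes to -2.7 kcal/mol. -0.1 kcal/mol is the entropy term by itself: translation and nearly all rotation of the single molecule carry through to the saddle point unchanged. Counted over 194 of the class's steps, the correction has a median of -1.7 kcal/mol; the middle four fifths reach from -3.4 kcal/mol to -0.6 kcal/mol; the step told here lies inside that range. Taking 1.7 kcal/mol off the electronic barrier of each of these steps gave the one in free energy to within 1.7 kcal/mol in at least four cases in five: the margin to keep. Here: 77.5 kcal/mol less 1.7 kcal/mol leaves 75.8 kcal/mol, against 74.8 kcal/mol computed: 1.0 kcal/mol apart, inside the margin.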